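Bonds to make in `C[CH:4]=[C:2]=O.ClC=[C:9]=[O:6]>>C[C@H:4]1[C:2](=O)[O:6]/[C:9]1=C\Cl`: C4-C9 and C2-O6. Then the two that stay but lose order: C4-C2 drops to a single bond, and C9-O6 drops to a single bond. Nothing is cut outright, and each of those atom pairs is still bonded in the product.

As drawn, from left to right, this step is a [2+2] cycloaddition of two ketenes to a 4-alkylidene beta-lactone (the diketene type).

Left-hand molecule, methylketene: C4 carries a methyl group and one hydrogen and is double-bonded to C2. C2 is the central ketene carbon, with C4 on one side and an unlabelled oxygen, also double-bonded, on the other. Right-hand molecule, chloroketene: C9 is the central ketene carbon, double-bonded to O6 on one side and to an unlabelled carbon on the other. That unlabelled carbon carries the chlorine and one hydrogen. Both molecules are neutral and open-chain.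

Worth noting for later: the two ketenes take part through different bonds. Methylketene uses its carbon-carbon double bond, C4-C2. Chloroketene uses its carbon-oxygen double bond, C9-O6. The carbon-oxygen double bond of methylketene and the carbon-carbon double bond of chloroketene are drawn double on both sides of the arrow.

What is new in the product: a four-membered ring of C4, C2, O6 and C9. C4 is now a stereocentre carrying the methyl group and its hydrogen, C2 is a ring carbonyl carbon, and C9 holds the chlorine-bearing carbon outside the ring by a double bond.

In this class two molecules meet at the saddle point; level, geometries and harmonic frequencies: B3LYP-D3(BJ)/def2-SVP, gas phase; both barriers count from the separated molecules. The energy that vibrations keep at absolute zero, the zero-point energy, differs between starting point and saddle point: that difference is added. 10.9 kcal/mol in electronic energy, 12.8 kcal/mol with zero-point energy: a correction of +1.9 kcal/mol. Four in five of 272 counted reactions of the class show a correction from +0.8 kcal/mol to +1.9 kcal/mol, median +1.3 kcal/mol. Among these reactions a correction of +1.3 kcal/mol brought the electronic barrier to the one with zero-point energy, within a margin of 0.6 kcal/mol, in at least four cases in five. This reaction's own sum, 12.2 kcal/mol, misses the computed 12.8 kcal/mol by 0.6 kcal/mol: inside the margin.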